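On the left of `c1ccc([C:2]2=[CH:3][C:5](=[O:9])[C:10](=[O:4])[O:6]2)c(-c2ccncc2)c1>>c1ccc([C:2]([CH:3]=[C:5]=[O:9])=[O:6])c(-c2ccncc2)c1.[C-:10]#[O+:4]`, a five-membered ring of C2, C3, C5, C10 and O6 carries an aryl group on C2, one hydrogen on C3, and carbonyl oxygens on the neighbouring carbons C5 and C10: O9 on C5 and O4 on C10. The aryl group is a benzene ring with a pyridine ring on the carbon ortho to C2, attached through the pyridine carbon para to the nitrogen. As drawn, from left to right, this step is a loss of carbon monoxide from a furan-2,3-dione to an alpha-oxoketene. The left side is the single molecule `[O:9]=[C:5]1[CH:3]=[C:2](c2ccccc2-c2ccncc2)[O:6][C:10]1=[O:4]`, and the right side consists of two molecules, `[O:9]=[C:5]=[CH:3][C:2](=[O:6])c1ccccc1-c1ccncc1` and `[C-:10]#[O+:4]`. In the reactant, O6 is the ring oxygen between C2 and C10, C10 is the carbonyl carbon of a cyclic ester, and C5 is a ketone carbon between C3 and C10. Two bonds break: O6-C10 and C10-C5. No pair of atoms that is unbonded on the left is bonded on the right. C10 and O4 make up carbon monoxide, `[C-:10]#[O+:4]`, drawn with a triple bond, a formal negative charge on C10 and a formal positive charge on O4. The remaining atoms form the open chain `c1ccc([C:2]([CH:3]=[C:5]=[O:9])=[O:6])c(-c2ccncc2)c1`. O6-C2 rises to a double bond, and O6 is now a ketone oxygen on the aryl-bearing carbon C2. C3-C2 drops to a single bond. C5-C3 rises to a double bond. C5 then has two double bonds, one to C3 and one to O9, and these three atoms form the ketene end of the chain.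
Electronic energies in the gas phase are used throughout; both levels are run on one set of geometries, from B3LYP-D3(BJ)/def2-SVP; each reaction energy is taken between the separate, relaxed molecules of the two sides. The reaction energy of this step is 21.4 kcal/mol at B3LYP-D3(BJ)/def2-SVP, 13.3 kcal/mol at ωB97M-V/def2-TZVP; the shift is -8.1 kcal/mol. Within the class, over 350 counted steps, the same change of level shifts the reaction energy by -8.0 kcal/mol in the median, by -8.7 kcal/mol to -6.3 kcal/mol in eight of ten; among those counted, this step lies inside that span. For a further step of this class, the reaction energy at ωB97M-V/def2-TZVP is estimated as the one at B3LYP-D3(BJ)/def2-SVP less 8.0 kcal/mol, allowing 1.7 kcal/mol, as far as that span reaches from the median; such a margin covers the move from one level to the other and says nothing of the error left at the second. Applied to this step, the rule turns 21.4 kcal/mol into 13.4 kcal/mol (less 8.0 kcal/mol); the calculation at ωB97M-V/def2-TZVP has 13.3 kcal/mol; the two values lie 0.1 kcal/mol apart, inside the margin.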